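Let's begin with what the forecaster could see, and what it could not. It had the structures, the bonds that change, the level and the medium in front of it, and it had no number from the calculation. You get the same view now: `COC(=O)[C:7]([C:1](C)=[CH2:8])=[CH2:4].c1coc([CH:6]=[O:9])n1>>COC(=O)[C:7]1=[C:1](C)[CH2:8][O:9][C@H:6](c2ncco2)[CH2:4]1`. The step drawn here, read from left to right, is a hetero-Diels-Alder reaction of a diene with a heterodienophile. Partner A is `[CH2:8]=[C:1](C)[C:7](=[CH2:4])C(=O)OC`, which bears C1, C4, C7 and C8, and partner B is `[O:9]=[CH:6]c1ncco1`, which bears C6 and O9.

Read the drawing with me. Which atoms carry what? C4 and C8 are the two methylene ends of partner A, C7 bears the ester group and C1 bears the methyl group. C6 and O9 are the carbon and the oxygen of the aldehyde, and C6 also bears the oxazole ring. Two bonds form, C4-C6 and C8-O9, and the product has a ring of six atoms. In the drawing, C7-C1 rises to a double bond. C4-C7 drops to a single bond, and so do C1-C8 and C6-O9.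

What did the forecaster make of this? The forecaster reasoned that the ester group on C7 would draw electron density out of the double bond to C4. It expected C4 to be a weak nucleophilic end, and it expected the methyl group on C1 to enrich the C8 end. The forecaster assumed that C6 would be the electrophilic atom and that O9 would be the nucleophilic one. It concluded that the pairing of C4 with C6 and of C8 with O9 would miss the best match of charges. Neither bond should run far ahead on polar grounds alone. The forecaster still expected the carbon-carbon bond to be the more advanced one at the saddle point, with the carbon-oxygen bond clearly longer. The forecaster argued that an uncatalyzed aldehyde addition to a diene with a deactivating ester group would be sluggish, and that judgement should give its figure for the barrier. It also expected the transition state to sit in the middle of the path.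

Time to open the calculation. The level is ωB97X-D/def2-TZVP//B3LYP-D3(BJ)/def2-SVP in the gas phase, the energies are given in electronic energy with zero-point energy and a barrier is counted from the separated molecules, unless something else is named.

How high is the climb? The calculation gives a 23.4 kcal/mol barrier in electronic energy with zero-point energy above the separated molecules at ωB97X-D/def2-TZVP//B3LYP-D3(BJ)/def2-SVP in the gas phase. The blind forecast of 27.0 kcal/mol for the barrier in electronic energy with zero-point energy above the separated molecules at ωB97X-D/def2-TZVP//B3LYP-D3(BJ)/def2-SVP in the gas phase lies 3.6 kcal/mol over the calculated value.

And where does the step end? The energy balance of the step comes to a reaction energy of -27.2 kcal/mol in electronic energy with zero-point energy between the separate, relaxed molecules of the two sides at ωB97X-D/def2-TZVP//B3LYP-D3(BJ)/def2-SVP in the gas phase.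

Which pair of frontier orbitals stands nearer? The gap from the HOMO of partner A to the LUMO of partner B at B3LYP-D3(BJ)/def2-SVP, 4.4 eV, is smaller than the gap from the HOMO of partner B to the LUMO of partner A at B3LYP-D3(BJ)/def2-SVP, 6.1 eV.

How does the path get from one side to the other? The path runs in one stage, and the saddle point carries a single imaginary frequency of 525i cm-1. The reacting atoms there form a ring of six atoms, on the endo path.

Take the carbon-carbon bond next. The optimised structure has C4-C6 measuring 2.08 Å at the transition state. The forecast of 2.10 Å for C4-C6 is 0.02 Å longer than the calculated value and counts as a hit.

What about the carbon-oxygen bond? Here the same structure has C8-O9 measuring 2.00 Å. The forecast of 2.32 Å for C8-O9 is 0.32 Å longer than the calculated value. The guess that the carbon-oxygen bond would be clearly longer than the carbon-carbon bond does not hold: it is the shorter of the two.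

For scale, the ring closes with C4-C6 measuring 1.53 Å at the product end of the path and C8-O9 measuring 1.41 Å.

Now look at the electrons in these bonds. By bond order is meant the Wiberg bond order in the IAO basis, by charge the IAO charge, at B3LYP-D3(BJ)/def2-SVP. What do the two new bonds carry? You find a bond order of 0.43 for C4-C6 at the transition state and a bond order of 0.38 for C8-O9. In the framework of partner A, the calculation has a bond order of 1.34 for C7-C1, a bond order of 1.39 for C4-C7 and a bond order of 1.43 for C1-C8. The aldehyde unit shows a bond order of 1.43 for C6-O9. The two forming bonds have made 41% of their change in bond order on average. The blind forecast that the transition state would be central holds: this is a central transition state.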